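Which bonds change, and between which labelled atoms, in the reaction `CC(C)Oc1cccc(-[n:1]2[n:9][n:5][c:3](C)[n:8]2)c1>>CC(C)Oc1cccc([N-:1][N+:8]#[C:3]C)c1.[N:5]#[N:9]`?

As drawn, an aryl group sits on N1 and a methyl group sits on C3. The aryl group is a phenyl ring that bears an isopropoxy group meta to N1. N9, N5 and N8 carry no substituent.

The step drawn here, read from left to right, is a loss of dinitrogen from a 2,5-disubstituted tetrazole to a nitrile imine.

The reactant `C[c:3]1[n:5][n:9][n:1](-c2cccc(OC(C)C)c2)[n:8]1` holds one five-membered ring of four nitrogen atoms and one carbon atom. Going round it from the nitrogen that bears the aryl group, the atoms are N1, N9, N5, C3, N8 and back to N1. N1 is therefore bonded to N9 and N8, and C3 is bonded to N5 and N8. N9 and N5 are neighbours, and this pair links N1 to C3 along one path round the ring. N8 alone links them along the other.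

Two ring bonds break: N1-N9 and C3-N5. These are the two bonds that tie the pair N9 and N5 to the rest of the ring, and that pair is the product `[N:5]#[N:9]`. N9-N5 is a ring bond in the reactant and the triple bond of dinitrogen in the product. N1, N8 and C3 remain linked as an open chain in `C[C:3]#[N+:8][N-:1]c1cccc(OC(C)C)c1`, and the ring of the reactant is gone. New in this chain is the triple bond C3-N8, with a formal positive charge on N8 and a formal negative charge on N1. C3 still bears the methyl group and N1 still bears the aryl group, and the isopropoxy group is unchanged.

B3LYP-D3(BJ)/def2-SVP for energies, geometries and harmonic frequencies alike, an ideal gas at 298.15 K and 1 atm; in this class one molecule passes through the saddle point, and barriers count from the minimum at the reactant end of the path. Added here are the changes in zero-point energy and thermal enthalpy and the entropy term, which is minus the temperature times the change in entropy. The barrier goes from 39.5 kcal/mol in electronic energy to 35.2 kcal/mol in free energy: by -4.3 kcal/mol. By itself the entropy term is -1.3 kcal/mol: on one molecule's way to the saddle point, translation and nearly all rotation stay as they were. Four in five of 56 counted reactions of the class show a correction from -4.9 kcal/mol to -3.9 kcal/mol, median -4.3 kcal/mol; here it lies inside that range. Among these reactions a correction of -4.3 kcal/mol brought the electronic barrier to the one in free energy, within a margin of 0.6 kcal/mol, in at least four cases in five. Here: 35.2 kcal/mol with the median correction, 35.2 kcal/mol by the calculation: 0.0 kcal/mol apart, inside the margin.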